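In `F[C:1]F.C[C:5]1=[CH:8]CCCC1=O>>C[C@@:5]12C(=O)CCC[C@@H:8]1[C:1]2(F)F`, the bonds to be made are C1-C5 and C1-C8. As drawn, from left to right, this step is an addition of a singlet carbene to an alkene (cyclopropanation).

What is the carbene? It is difluorocarbene, a single carbon atom, C1, that carries two fluorine atoms and no hydrogen.

What is the alkene? It is a cyclic ketone with a six-membered ring. Its ring holds the carbonyl carbon, three methylene groups and the two alkene carbons. C5 bears the methyl group and is bonded to the carbonyl carbon. C8 bears one hydrogen and is bonded to a ring methylene group.

Which bonds are gone on the product side? No atom pair loses its bond outright: C5-C8 drops to a single bond.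

What is the product? It is one bicyclic ketone, in which a three-membered ring shares an edge with a six-membered ring. The atoms of the small ring are C1, C5 and C8, and the shared edge is C5-C8. C1 now bears its two fluorine atoms and is bonded to C5 and C8. C5 has four carbon neighbours, and C8 has three carbon neighbours and its hydrogen. Both C5 and C8 are drawn with a defined configuration.

By reaction energy is meant the difference between the separate, relaxed molecules of the two sides; one set of geometries, optimised at B3LYP-D3(BJ)/def2-SVP, serves both levels; electronic energies in the gas phase are used throughout. The reaction energy of this step is -48.4 kcal/mol at M06-2X/def2-TZVP, -45.3 kcal/mol at ωB97M-V/def2-TZVP, a shift of +3.1 kcal/mol. Over 153 counted steps of this class, the median shift is +2.9 kcal/mol and eight of ten fall between +2.3 kcal/mol and +3.4 kcal/mol; this step is among those counted and lies inside that span. For a further step in this class, the reaction energy at ωB97M-V/def2-TZVP is estimated as the one at M06-2X/def2-TZVP plus 2.9 kcal/mol; 0.6 kcal/mol is the margin, that span's farthest reach from its median; that margin is on the change of level alone. Worked on this step, -48.4 kcal/mol plus 2.9 kcal/mol makes -45.5 kcal/mol, where ωB97M-V/def2-TZVP gives -45.3 kcal/mol; the two values lie 0.2 kcal/mol apart, inside the margin; the rule aside, 3.1 kcal/mol separates the value at M06-2X/def2-TZVP from the value at ωB97M-V/def2-TZVP.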